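In `CCOC(=O)[C:1]#[N+:3][S-:6].C[C:7](C)=[CH:9]OC(F)(F)F>>CCOC(=O)[C:1]1=[N:3][S:6][C:7](C)(C)[C@@H:9]1OC(F)(F)F`, an ethyl ester group sits on C1, the carbon end of a three-atom chain of C1, N3 and S6. C1 is joined to N3 by a triple bond and N3 to S6 by a single bond; N3 carries a formal positive charge and S6, the sulfur end of the chain, a formal negative charge. Neither N3 nor S6 bears a further group. The second molecule has one carbon-carbon double bond, between C7 and C9. C7 carries two methyl groups and no hydrogen, while C9 carries one hydrogen and a trifluoromethoxy group, attached through its oxygen. The two molecules join end to end: the new bond C1-C9 forms between the carbon end of the chain and the hydrogen-bearing alkene carbon, and the new bond S6-C7 forms between the sulfur end and the carbon with the two methyl groups. In the same step, C1-N3 drops to a double bond, C9-C7 drops to a single bond, and the formal charges disappear. The product holds a new five-membered ring with one nitrogen and one sulfur atom side by side, and the ring carbon bearing the trifluoromethoxy group is now a stereocentre. 41 reactions that we have computed ourselves make up a card (a summary in numbers, counted over reactions of one class) of this reaction's class: each is, as drawn, a 1,3-dipolar cycloaddition of a nitrile sulfide to an alkene; all of them pair a nitrile sulfide with a trisubstituted alkene; in all they have 13 to 18 non-hydrogen atoms. At ωB97M-V/def2-TZVP//B3LYP-D3(BJ)/def2-SVP in the gas phase, all energies are electronic; a barrier counts from the separated molecules. 9.8 kcal/mol is the card's median barrier, and 6.9 kcal/mol to 12.0 kcal/mol holds eight of ten of its barriers. Tried on its own members, each left out in turn, the median of the others misses the calculated barrier by 1.8 kcal/mol on the mean; 49% of these estimates lie within two kcal/mol. This reaction's own estimate, made without it, is 9.8 kcal/mol. This reaction's own calculation finds a barrier of 9.5 kcal/mol. Among the card's barriers this one lies inside the span that holds eight of ten. Estimate and calculation lie 0.3 kcal/mol apart, the estimate too high; on the mean the card errs by 1.8 kcal/mol, so this miss is the smaller. At the saddle point, eight of ten of the card's reactions show C1-C9 at 2.19 Å to 2.26 Å; estimate 2.21 Å, calculation 2.17 Å; eight of ten of the card's reactions show S6-C7 at 2.79 Å to 3.00 Å; estimate 2.87 Å, calculation 2.88 Å.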